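Notes to self on this one. The forecaster saw the structures, the bonds that change, the level and the medium; it saw no number of the calculation.

As drawn: `c1cc(-c2oc(COc3cnn(C(C)(C)C)c([c:4]3[Cl:1])=O)nn2)c(F)cc1Cl.c1cc[n-:9]c1>>Fc1cc(Cl)ccc1-c1oc(COc2cnn(C(C)(C)C)c(=O)[c:4]2-[n:9]2cccc2)nn1.[Cl-:1]`.

What happens here is an attack of an anionic nucleophile at an aromatic carbon that bears a halogen.

The substrate has a six-membered ring with two adjacent nitrogens and a carbonyl. In that ring the chlorine-bearing carbon is C4, next to the carbonyl carbon. The pyrrolide carries its formal negative charge on N9. C4-N9 forms and C4-Cl1 breaks.

The forecaster reasoned that in the gas phase the pyrrolide would be strongly bound to the substrate. It reasoned that the barrier would therefore be a real internal climb. The forecaster argued that addition at C4 would send charge toward the ring imine nitrogen, a reasonable acceptor. The alkoxy group should mildly deactivate the site, and the ring carbonyl and the chlorine should help by inductive withdrawal. The forecaster judged the pyrrolide a stabilised nitrogen anion and only a moderate nucleophile. It reasoned that chloride would be the much more stable anion in the gas phase, so that the step should be clearly exothermic. That should favour a saddle point somewhat early in chlorine loss. The forecaster pictured one concerted step with no long-lived adduct. The saddle point should show C4-Cl1 stretched modestly beyond its usual length and C4-N9 long.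

The geometries and energies rest on OrbMol v2 (a neural network potential). The zero is the two partners' complex, with gas-phase electronic energy.

For the height of the step, the computation returns a barrier of 18.1 kcal/mol. The blind forecast of 14.0 kcal/mol for the barrier was 4.1 kcal/mol too low. The whole step carries a reaction energy that comes to -24.1 kcal/mol between the two end minima, with the products still together as one complex. The start is one located arrangement of the partners, in one conformer, which need not be the lowest.

Now the geometry. Bond orders (Wiberg) and charges were taken from GFN2-xTB. The forming bond comes with a C4-N9 distance of 1.41 Å at the product end of the path, and beside that stands C4-N9 measuring 1.97 Å in the transition state. The guess of 1.85 Å for C4-N9 came out 0.12 Å too short. Its electronic measure is a bond order of 0.39 for C4-N9.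

The breaking bond has a bond order of 0.96 for C4-Cl1. Two lengths describe it: C4-Cl1 measuring 1.72 Å in the path's first minimum and C4-Cl1 measuring 1.74 Å at the saddle. The guess of 2.02 Å for C4-Cl1 ended up 0.28 Å too long. The potential aims to copy ωB97M-V with def2-TZVPD. To agree with DFT on similar steps, the energy of the saddle point was lowered by three tenths of a kcal/mol.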